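Take the drawn reactant, `C[SiH2:6][CH2:3]/[CH:9]=[CH:7]/[N+](=O)[O-]`, and ask what sits where. Si6 carries a methyl group and two hydrogens, and its fourth bond goes to the methylene carbon C3. C3 is joined to C9, C9 is double-bonded to C7, and C7 carries the nitro group and one hydrogen. The whole change, with the same labels, is `C[SiH2:6][CH2:3]/[CH:9]=[CH:7]/[N+](=O)[O-]>>C[SiH2:6][C@@H:7]([N+](=O)[O-])[CH:9]=[CH2:3]`. The step drawn here, read from left to right, is a 1,3-silyl shift of an allylsilane. On the product side, C7 holds silicon, nitrogen, C9 and hydrogen, and C3 is a terminal methylene carbon. Si6-C7 forms and Si6-C3 breaks. C3-C9 rises to a double bond, and C9-C7 drops to a single bond.

The drawing gives that much and leaves the rest open. Does silicon let go of C3 before it takes hold of C7, or does it keep a bond to each carbon at the saddle point? And what does the move cost?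

What are the lengths at the two ends of the path? The path opens with Si6-C3 at 1.92 Å at the reactant end of the path and closes with Si6-C7 at 1.94 Å at the product end of the path. And between them? The optimised saddle point has lengths of 2.41 Å for Si6-C7 and 2.45 Å for Si6-C3 at the transition state.

Lengths alone leave the progress of each bond open, so bond orders come next. The bond orders are of Wiberg's kind, in the IAO basis and the charges are IAO charges, at B3LYP-D3(BJ)/def2-SVP. Silicon keeps a bond to each carbon at the saddle point, with an Si6-C7 bond order of 0.20 at the transition state and an Si6-C3 bond order of 0.21. How far has each of these bonds travelled? Si6-C7 has covered 23% of the way to its product bond order, while Si6-C3 has covered 78% of the way to its product bond order. As for the sequence, along the path Si6-C3 changes before Si6-C7. The two forming and breaking bonds have made 50% of their change in bond order on average at the transition state, and the calculation has a synchronicity of 0.45 at the transition state.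

What of the carbon chain between the two ends? It has a C3-C9 bond order of 1.42 at the transition state and a C9-C7 bond order of 1.19. Which carbon takes on negative charge on the way to the saddle point? At the departure site there is C3 with a charge of -0.51 e at the reactant end of the path and C3 with a charge of -0.35 e at the transition state. At the arrival site there is C7 with a charge of -0.13 e at the reactant end of the path and C7 with a charge of -0.26 e at the transition state.

Where between reactant and product does the saddle point lie, and is there any intermediate stage to account for? The saddle point is central, and the path runs in one stage.

Only now can the cost be asked for. Unless something else is named, an energy here is a free energy (harmonic, 1 atm) at ωB97M-V/def2-TZVP on geometries from B3LYP-D3(BJ)/def2-SVP in the gas phase, and a barrier is counted from the reactant at its lowest located minimum. The climb comes out as a 43.1 kcal/mol barrier in free energy (harmonic, 1 atm) above the reactant at its lowest located minimum at ωB97M-V/def2-TZVP//B3LYP-D3(BJ)/def2-SVP in the gas phase. And where does the step end? The calculation closes it with a reaction energy of 2.6 kcal/mol in free energy (harmonic, 1 atm) between the reactant and the product, each at its lowest located minimum at ωB97M-V/def2-TZVP//B3LYP-D3(BJ)/def2-SVP in the gas phase.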